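A: On the left of `C[B:8](C)[CH2:9]/[CH:2]=[CH:4]/c1ccoc1>>C[B:8](C)[C@@H:4](c1ccoc1)[CH:2]=[CH2:9]`, boron B8 carries two methyl groups and sits on the methylene carbon C9. C9 is joined to C2, and C2 is double-bonded to C4. C4 carries one hydrogen and a furan ring. On the right, B8 sits on C4, which still carries the furan ring, and C9 is a terminal methylene.

B: So which bonds have to change?

A: B8-C4 forms and B8-C9 breaks. C9-C2 gains double-bond character and C2-C4 drops to a single bond.

The step drawn here, read from left to right, is a 1,3-borotropic shift of an allylboron compound.

B: What would one expect from the structures alone?

A: The forecaster pictured boron bridging the three-carbon chain with partial bonds to C9 and C4 at once. It reasoned that the new bond would form as the old one breaks, so the two changes should run together in a single stage.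

B: And the substituents?

A: The forecaster expected the furan ring on C4 to lower the barrier through conjugation with the allyl unit. It reasoned that the ring would lose that conjugation in the product, so the product should lie somewhat above the reactant. It thought that this would push the transition state a little toward the product side. It judged that the bridging geometry would keep the transition state central.

B: Now the calculation. On what terms do we read it?

A: Barriers are counted from the minimum at the reactant end of the path; unless something else is named they are given in electronic energy, in the gas phase, at B3LYP-D3(BJ)/def2-SVP. Bond orders are Wiberg bond orders in the IAO basis and charges are IAO charges.

B: What do B8-C4 and B8-C9 look like on the way up?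

A: At 25% of the stretch of the path in which the bonds change the electronic energy at B3LYP-D3(BJ)/def2-SVP in the gas phase is 5.9 kcal/mol above the minimum at the reactant end of the path, with B8-C4 at 2.48 Å (bond order 0.16), B8-C9 at 1.60 Å (0.91).

B: Where does the transition state lie?

A: The transition state comes at 66% of the stretch of the path in which the bonds change. The blind forecast that the transition state would be central does not hold: judged by how far the bond changes have come at the transition state, 61% on average (under 40% early, over 60% late), the transition state is late; the per cent of the stretch says where it lies on the way, which is another measure.

B: Do the two bonds at boron change together or one after the other?

A: B8-C4 reaches half of its change at 57% of the stretch of the path in which the bonds change, and B8-C9 reaches half of its change at 65% of that stretch. The blind forecast that the two bonds would change together along the path is one that the numbers lean against: they put B8-C4 ahead of B8-C9, though not by enough on every measure for a firm call.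

B: Does the path have more than one stage?

A: The forecast that the path would run in one stage holds: the path has a single stage.

B: How high is the top of the path?

A: The calculation gives a 12.9 kcal/mol barrier in electronic energy above the minimum at the reactant end of the path at ωB97M-V/def2-TZVP//B3LYP-D3(BJ)/def2-SVP in the gas phase. Along the path itself the climb comes to a 16.2 kcal/mol barrier in electronic energy above the minimum at the reactant end of the path at B3LYP-D3(BJ)/def2-SVP in the gas phase. The blind forecast of 14.0 kcal/mol for the barrier in electronic energy above the minimum at the reactant end of the path at B3LYP-D3(BJ)/def2-SVP in the gas phase was 2.2 kcal/mol too low.

B: What do B8-C4 and B8-C9 look like at the close of the stretch?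

A: At 99% of the stretch of the path in which the bonds change the electronic energy at B3LYP-D3(BJ)/def2-SVP in the gas phase is 8.9 kcal/mol above the minimum at the reactant end of the path, with B8-C4 at 1.60 Å (bond order 0.89), B8-C9 at 2.65 Å (0.12). The point at 99% of that stretch is not the path's end: its energy stands 4.1 kcal/mol above the minimum at the product end of the path. The step comes with a reaction energy of 4.8 kcal/mol in electronic energy between the minima at the two ends of the path at B3LYP-D3(BJ)/def2-SVP in the gas phase.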